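`C[C:3](=[O:8])[C@H:6](c1ccoc1)[SiH:2](C)C>>C/[C:3]([O:8][SiH:2](C)C)=[CH:6]/c1ccoc1`

`COC(OC)[C@@H:6]([C:3](C)=[O:8])[SiH:2](C)C>>COC(OC)/[CH:6]=[C:3](/C)[O:8][SiH:2](C)C`

The two reactions shown share their class: either one, taken from left to right as drawn, is a 1,3-shift of a silyl group from carbon to oxygen.

The single change between the two structures is the group on C6: a 3-furyl group in the 3-furyl member, a dimethoxymethyl group in the dimethoxymethyl member. On the left-hand side of each reaction stands a ketone: C3 carries a methyl group and is double-bonded to O8, and its neighbour C6 carries one hydrogen, the varied group and, through Si2, a dimethylsilyl group. On the right-hand side stands a silyl enol ether, with the dimethylsilyl group on O8. The bond changes are the same in both members. Si2-O8 is a new bond, and Si2-C6 is lost. C6-C3 rises to a double bond, and C3-O8 drops to a single bond. The varied group stands directly on an atom whose bonds change, on both sides: on the left-hand side it shares C6 with Si2 and C3, and on the right-hand side it is a substituent on the double bond at C6. In the 3-furyl member, C6 is joined to a carbon of a five-membered ring that holds one oxygen. In the dimethoxymethyl member, C6 is joined to a carbon bearing two methoxy groups and one hydrogen, which places the two oxygens two bonds from C6.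

Lower means more negative or less positive, and a lower member is named only where the two differ by more than 1.0 kcal/mol; the four numbers rest on the structures optimised in the gas phase; for both members the reaction energy is taken between the reactant and the product, each at its lowest located minimum, right-hand side less left-hand side; the level B3LYP-D3(BJ)/def2-SVP and electronic energy are common to the four reaction energies.

Taken in the gas phase, the reaction energy is -11.3 kcal/mol in the 3-furyl member's case and -6.8 kcal/mol in the dimethoxymethyl member's; the difference comes to 4.5 kcal/mol, and the lower value belongs to the 3-furyl member.

The 3-furyl member has a reaction energy of -9.8 kcal/mol in a conductor-like polarizable continuum model of acetonitrile, the dimethoxymethyl member one of -4.4 kcal/mol, so that the 3-furyl member lies 5.4 kcal/mol lower.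

The difference, the dimethoxymethyl member's reaction energy less the 3-furyl member's, is itself a reaction energy: that of a formal exchange, the dimethoxymethyl member's reaction run forwards and the 3-furyl member's run backwards.

The shifts from the gas phase to the conductor-like model of acetonitrile are +1.5 kcal/mol (the 3-furyl member) and +2.4 kcal/mol (the dimethoxymethyl member); the difference was +4.5 kcal/mol and becomes +5.4 kcal/mol: a change of 0.9 kcal/mol.

For 196 pairs from 185 reactions of the class, signs aside, the median is 1.9 kcal/mol for a reaction energy's shift and 0.4 kcal/mol for a difference's change, and 0.7 kcal/mol bounds the change in eight pairs out of ten; of 145 pairs with a lower member in the gas phase, that member is still the lower in the conductor-like model of acetonitrile in 135, the other one in none, and the call is too close in 10; that count includes this pair.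

For a pair of the class that was not counted, take the difference as it stands in the gas phase and use that value in the conductor-like model of acetonitrile: eight pairs out of ten stay within 0.7 kcal/mol; in 135 of the 145 ranked pairs the lower member stays the same; the 0.4 kcal/mol of a difference compares with 1.9 kcal/mol for a reaction energy on its own: at least double; the counts compare one setting with the other and give no verdict on the continuum model.

This pair's own difference changes by 0.9 kcal/mol between the two settings, outside the rule's 0.7 kcal/mol; the ranking is the same both times: the 3-furyl member lies lower in the gas phase and in the conductor-like model of acetonitrile.

How often such an estimate holds was counted on some computed cases of the class; for further cases it may hold less often.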